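Which bonds change when this oxoketene meets this alkyne, and what is there to know about the barrier of the step?

Look at the groups on and next to the reacting atoms in `c1ccc([C:2]([CH:1]=[C:7]=[O:5])=[O:8])cc1.C[C:6]#[C:4]C>>C[c:6]1[o:8][c:2](-c2ccccc2)[cH:1][c:7](=[O:5])[c:4]1C`: a phenyl group sits on C2, right beside the carbonyl oxygen O8, and a methyl group sits on each of the alkyne carbons C6 and C4.

As drawn, from left to right, this step is a [4+2] cycloaddition of an alpha-oxoketene with an alkyne to a 4H-pyran-4-one.

Take the molecules one at a time. In `[O:5]=[C:7]=[CH:1][C:2](=[O:8])c1ccccc1`, C2 carries O8 as a ketone oxygen and is joined to C1, which bears a single hydrogen. C1 is doubly bonded to C7, and C7 is doubly bonded to O5, and these atoms make up the ketene unit. The atoms O8, C2, C1 and C7 form a chain of four, with O8 and C7 at its ends. In `C[C:6]#[C:4]C`, a triple bond joins C6 and C4.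

Two bonds form: O8-C6 links the oxygen to one alkyne carbon, and C7-C4 links the ketene carbon to the other. The product `C[c:6]1[o:8][c:2](-c2ccccc2)[cH:1][c:7](=[O:5])[c:4]1C` has a six-membered ring. O8 is the ring oxygen, between C6 and C2, and C7 is the ring carbon between C1 and C4, with O5 outside the ring. Within that ring, O8-C2 drops to a single bond, C2-C1 rises to a double bond, and C1-C7 drops to a single bond. The triple bond C6-C4 becomes a double bond.

One level serves throughout, B3LYP-D3(BJ)/def2-SVP, and the energies are electronic; every barrier is taken from the separated molecules; a solvent model enters by single points alone, on the geometries optimised in the gas phase.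

This step's barrier stands at 13.5 kcal/mol in the gas phase and at 14.3 kcal/mol in a conductor-like polarizable continuum model of toluene, a shift of +0.8 kcal/mol with the change of medium.

Among the steps counted for the class, 277 in all, the median shift of the barrier is +1.4 kcal/mol; eight of ten lie between +0.8 kcal/mol and +1.8 kcal/mol; this step is one of the counted; it lies at the lower edge of that span.

Where a further step of this class comes in, the estimate of the barrier in the conductor-like model of toluene is the value in the gas phase plus 1.4 kcal/mol, in most cases within 0.6 kcal/mol, the span's greatest distance from the median; the margin speaks of the shift alone and leaves open whether the continuum model is right.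

Carried out on this step, the rule gives 13.5 kcal/mol plus 1.4 kcal/mol, that is 14.9 kcal/mol, beside 14.3 kcal/mol computed in the conductor-like model of toluene; the two lie 0.6 kcal/mol apart, inside the margin; the barrier in the gas phase, left as it is, lies 0.8 kcal/mol from the value computed in the conductor-like model of toluene.

How often such an estimate holds was counted on some computed cases of the class; for further cases it may hold less often.

B3LYP-D3(BJ)/def2-SVP puts this step's gas-phase barrier too low: on the same geometries ωB97M-V/def2-TZVP gives 21.0 kcal/mol.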